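`Clc1ccc([CH:4]=[N+:2]=[N-:7])cc1.COC(OC)[C:1]#[CH:6]`

Five atoms make up the ring in which the bonds change: C4, N2, N7, C6 and C1, joined in that sequence and closed by C1-C4. Trust nothing here that the drawing does not show, so begin with the drawing itself: `Clc1ccc([CH:4]=[N+:2]=[N-:7])cc1.COC(OC)[C:1]#[CH:6]>>COC(OC)[C:1]1=[CH:6][N:7]=[N:2][C@H:4]1c1ccc(Cl)cc1`. As drawn, from left to right, this step is a 1,3-dipolar cycloaddition of a diazo compound to an alkyne.

Check the partners atom by atom. The diazo compound `[N-:7]=[N+:2]=[CH:4]c1ccc(Cl)cc1` is a chain of three atoms, C4, N2 and N7. C4 carries one hydrogen and a benzene ring with chlorine at the position opposite. N2 bears the formal plus charge and N7, the terminal atom, the formal minus charge. In the alkyne `[CH:6]#[C:1]C(OC)OC`, C6 carries the hydrogen and C1 carries the carbon with two methoxy groups.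

Now check the ring in `COC(OC)[C:1]1=[CH:6][N:7]=[N:2][C@H:4]1c1ccc(Cl)cc1`. Two bonds form, C4-C1 and N7-C6, and the ring closes. The drawing therefore joins the substituted alkyne carbon C1 to C4, and the terminal alkyne carbon C6 to N7. C4-N2 drops to a single bond, and C1-C6 goes from a triple bond to a double bond. N7-N2 is drawn double on both sides. C4 keeps its hydrogen and its benzene ring, C6 keeps its hydrogen, and C4 is drawn with a defined configuration.

A drawing shows the two ends of the step; the calculation supplies the path between them. By bond order is meant the Wiberg bond order in the IAO basis, by charge the IAO charge. Unless the sentence names something else, read every energy as electronic energy at B3LYP-D3(BJ)/def2-SVP in the gas phase and every barrier as measured from the complex of the two partners.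

How far apart do C4 and C1, and N7 and C6, stand near the start of the stretch, and at what energy? Once 1% of the stretch of the path in which the bonds change lies behind, the electronic energy at B3LYP-D3(BJ)/def2-SVP in the gas phase has come to 11.0 kcal/mol above the complex of the two partners; C4-C1 measures 2.63 Å (bond order 0.06), N7-C6 measures 2.58 Å (0.06).

Where, then, does the transition state lie on that stretch? 34% of the stretch of the path in which the bonds change lies before the transition state.

And what of C4-C1 and N7-C6 at that spot: how far has their bond order moved? At the transition state the two forming bonds stand, on average, at 27% of their change in bond order; under 40% counts as early and over 60% as late, so it is early; the per cent of the stretch measures something else, the place on the way.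

How high is this transition state? The calculation gives a barrier of 18.8 kcal/mol in electronic energy above the complex of the two partners at B3LYP-D3(BJ)/def2-SVP in the gas phase and a barrier of 20.8 kcal/mol in electronic energy above the complex of the two partners at ωB97M-V/def2-TZVP//B3LYP-D3(BJ)/def2-SVP in the gas phase. The path runs in one stage.

Past the transition state, what do C4-C1 and N7-C6 measure? Once 73% of the stretch of the path in which the bonds change lies behind, the electronic energy at B3LYP-D3(BJ)/def2-SVP in the gas phase has come to 5.7 kcal/mol below the complex of the two partners; C4-C1 measures 1.79 Å (bond order 0.81), N7-C6 measures 1.85 Å (0.77).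

The path goes on beyond the point at 73% of that stretch: the energy there is still 38.9 kcal/mol above the minimum at the product end of the path. The whole step comes out with a reaction energy of -44.6 kcal/mol in electronic energy between the minima at the two ends of the path at B3LYP-D3(BJ)/def2-SVP in the gas phase.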